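`c1cncc([C@@H:7]([CH:4]=[CH2:2])[O:1][C:6]#[N:5])c1`

Two bonds carry the change of skeleton: N5-C2 forms and O1-C7 breaks. In the starting cyanate `c1cncc([C@@H:7]([CH:4]=[CH2:2])[O:1][C:6]#[N:5])c1`, C7 holds the pyridyl ring, the vinyl group C4-C2 and the oxygen O1, and O1 holds the cyano carbon C6 with its terminal nitrogen N5. In `c1cncc(/[CH:7]=[CH:4]/[CH2:2][N:5]=[C:6]=[O:1])c1` the nitrogen N5 is bonded to the former vinyl terminus C2, and the oxygen has become the end of an isocyanate group.

What happens to the bonds in between? The drawn structures answer this. C7-C4 rises to a double bond, while C4-C2 drops to a single bond. On the other arm, C6-O1 rises to a double bond, and the triple bond N5-C6 is drawn as a double bond in the isocyanate.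

What shape does the saddle point have? The atoms O1, C6, N5, C2, C4 and C7 are the ones that react, and at the transition state they form a ring of six atoms.

At which level were the structures found, and how are the energies counted? For everything below, energies are given in electronic energy at B3LYP-D3(BJ)/def2-SVP in the gas phase, unless something else is named, and a barrier is counted from the reactant at its lowest located minimum. The saddle point and the minima on both sides were optimised there, and every other level is a single point on those geometries.

How high is the climb at the geometry's own level, and where does the step end? The calculation finds a barrier of 9.4 kcal/mol in electronic energy above the reactant at its lowest located minimum at B3LYP-D3(BJ)/def2-SVP in the gas phase. For the isocyanate side it returns a reaction energy of -35.3 kcal/mol in electronic energy between the separate, relaxed molecules of the two sides at B3LYP-D3(BJ)/def2-SVP in the gas phase.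

What does the triple-zeta basis give with the same functional? On the same geometries, the result is a barrier of 7.1 kcal/mol in electronic energy above the reactant at its lowest located minimum at B3LYP-D3(BJ)/def2-TZVP//B3LYP-D3(BJ)/def2-SVP in the gas phase. As for the shift, set against B3LYP-D3(BJ)/def2-SVP, B3LYP-D3(BJ)/def2-TZVP//B3LYP-D3(BJ)/def2-SVP lowers the barrier, counted from the reactant at its lowest located minimum, by 2.4 kcal/mol, both in electronic energy in the gas phase.

What do the two levels of the next functional give? With the split-valence basis, set against B3LYP-D3(BJ)/def2-SVP, PBE0-D3(BJ)/def2-SVP//B3LYP-D3(BJ)/def2-SVP raises the barrier, counted from the reactant at its lowest located minimum, by 3.5 kcal/mol, both in electronic energy in the gas phase. With the triple-zeta basis, set against B3LYP-D3(BJ)/def2-SVP, PBE0-D3(BJ)/def2-TZVP//B3LYP-D3(BJ)/def2-SVP raises the barrier, counted from the reactant at its lowest located minimum, by 1.3 kcal/mol, both in electronic energy in the gas phase.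

What remains is the third functional, again with two basis sets. The Pople-type basis leads to a barrier of 16.5 kcal/mol in electronic energy above the reactant at its lowest located minimum at M06-2X/6-311+G(d,p)//B3LYP-D3(BJ)/def2-SVP in the gas phase, and set against B3LYP-D3(BJ)/def2-SVP, M06-2X/6-311+G(d,p)//B3LYP-D3(BJ)/def2-SVP raises the barrier, counted from the reactant at its lowest located minimum, by 7.0 kcal/mol, both in electronic energy in the gas phase. The computed energy of the step is here a reaction energy of -28.4 kcal/mol in electronic energy between the separate, relaxed molecules of the two sides at M06-2X/6-311+G(d,p)//B3LYP-D3(BJ)/def2-SVP in the gas phase.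

And with the other basis? On those geometries, the step has a barrier of 16.5 kcal/mol in electronic energy above the reactant at its lowest located minimum at M06-2X/def2-TZVP//B3LYP-D3(BJ)/def2-SVP in the gas phase. For the shift, set against B3LYP-D3(BJ)/def2-SVP, M06-2X/def2-TZVP//B3LYP-D3(BJ)/def2-SVP raises the barrier, counted from the reactant at its lowest located minimum, by 7.1 kcal/mol, both in electronic energy in the gas phase.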